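Notes to self, four-membered ring opening. Start from the drawing: `CO[C@H:9]1[C:7](=O)[CH:8]=[C:5]1c1ccc(C)cc1>>CO/[CH:9]=[C:5](/c1ccc(C)cc1)[CH:8]=[C:7]=O`. C9 carries a methoxy group and one hydrogen, and it is bonded to the ring carbonyl carbon C7. C5 carries the para-methylphenyl ring and is double-bonded to C8, which has one hydrogen. The ring in the left-hand structure has four members. Reading across the arrow, C7-C9 breaks, C5-C9 rises to a double bond, C8-C5 drops to a single bond and C7-C8 gains double-bond character.

The step drawn here, read from left to right, is an electrocyclic ring opening of a cyclobutenone to a vinylketene.

A methoxy oxygen on C9 should lower the barrier by feeding its lone pair into the developing ketene system. The aryl group on C5 should help as well by extending conjugation into the forming diene. The forecaster reasoned that both effects would put the barrier below that of an unsubstituted cyclobutenone. The forecaster reasoned that opening the four-membered ring would be offset by trading a ketone for a ketene. It expected the donor-substituted diene, conjugated with the ketene and the aryl ring, to add extra stabilization. The forecaster concluded that the step would be close to thermoneutral and slightly uphill.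

Convention first: the level is ωB97M-V/def2-TZVP//B3LYP-D3(BJ)/def2-SVP in the gas phase and the energies are given in electronic energy, unless something else is named; a barrier is counted from the reactant at its lowest located minimum. So how high is it? The calculation gives a barrier in electronic energy above the reactant at its lowest located minimum at ωB97M-V/def2-TZVP//B3LYP-D3(BJ)/def2-SVP in the gas phase that comes to 37.5 kcal/mol. The blind forecast of 26.0 kcal/mol for the barrier in electronic energy above the reactant at its lowest located minimum at ωB97M-V/def2-TZVP//B3LYP-D3(BJ)/def2-SVP in the gas phase was 11.5 kcal/mol too low.

Now up the ladder of energy kinds. Next comes a barrier in electronic energy with zero-point energy above the reactant at its lowest located minimum at ωB97M-V/def2-TZVP//B3LYP-D3(BJ)/def2-SVP in the gas phase that comes to 35.6 kcal/mol. Enthalpy brings a barrier in enthalpy above the reactant at its lowest located minimum at ωB97M-V/def2-TZVP//B3LYP-D3(BJ)/def2-SVP in the gas phase that comes to 35.6 kcal/mol. Free energy brings a barrier in free energy (harmonic, 1 atm) above the reactant at its lowest located minimum at ωB97M-V/def2-TZVP//B3LYP-D3(BJ)/def2-SVP in the gas phase that comes to 34.7 kcal/mol. Going from electronic energy to free energy (harmonic, 1 atm) at B3LYP-D3(BJ)/def2-SVP in the gas phase lowers the barrier, counted from the reactant at its lowest located minimum, by 2.8 kcal/mol.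

Low modes after Grimme: each vibration's entropy lies between that of a harmonic oscillator and that of a free rotor, closer to the rotor the softer the vibration, while zero-point energy and enthalpy stay harmonic. That treatment yields a barrier in free energy (low modes after Grimme, 1 atm) above the reactant at its lowest located minimum at ωB97M-V/def2-TZVP//B3LYP-D3(BJ)/def2-SVP in the gas phase that comes to 35.2 kcal/mol.

Then the standard state. The harmonic treatment now has a barrier in free energy (harmonic, 1 M) above the reactant at its lowest located minimum at ωB97M-V/def2-TZVP//B3LYP-D3(BJ)/def2-SVP in the gas phase that comes to 34.7 kcal/mol. The Grimme treatment has a barrier in free energy (low modes after Grimme, 1 M) above the reactant at its lowest located minimum at ωB97M-V/def2-TZVP//B3LYP-D3(BJ)/def2-SVP in the gas phase that comes to 35.2 kcal/mol.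

Where does the count start? The path's own first point carries a barrier in electronic energy above the minimum at the reactant end of the path at ωB97M-V/def2-TZVP//B3LYP-D3(BJ)/def2-SVP in the gas phase that comes to 37.5 kcal/mol.

Last, where the step leads. The two sides have a -0.2 kcal/mol reaction energy in electronic energy between the separate, relaxed molecules of the two sides at ωB97M-V/def2-TZVP//B3LYP-D3(BJ)/def2-SVP in the gas phase. The blind forecast of 2.0 kcal/mol for the reaction energy in electronic energy between the separate, relaxed molecules of the two sides at ωB97M-V/def2-TZVP//B3LYP-D3(BJ)/def2-SVP in the gas phase was 2.2 kcal/mol too high. The path has a 4.8 kcal/mol reaction energy in electronic energy between the minima at the two ends of the path at ωB97M-V/def2-TZVP//B3LYP-D3(BJ)/def2-SVP in the gas phase. The geometry method alone has a 3.0 kcal/mol reaction energy in electronic energy between the minima at the two ends of the path at B3LYP-D3(BJ)/def2-SVP in the gas phase.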